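`[H]/N=[C:4]1\[C-:6](O)[C@@H:2](O)[NH2+:9]1`

The bonds to make and break lie between N9 and C2 and between C6 and C2 in `[H]/N=[C:4]1\[C-:6](O)[C@@H:2](O)[NH2+:9]1>>[H]/N=[C:4](\[C:6](O)=[CH:2]/O)[NH2:9]`. In this step a carbon-nitrogen bond breaks and a carbon-carbon single bond becomes a double bond; the steps of its class, steps that start from one molecule, taken from a public data set and computed anew, all share this pattern of bonds between the same elements. For the class it counts which bonds change and which of them share an atom, nothing else in the molecule; no member has more than 10 non-hydrogen atoms.

The reactant is neutral overall, with two formal charges on a four-membered ring of C4, C6, C2 and N9. N9 is the positively charged ring nitrogen: it has two hydrogens and is bonded to C4 and C2. C6 carries the negative charge and a hydroxyl group. C2 is a stereocentre with one hydrogen and a hydroxyl group. C4 lies between C6 and N9 and has an exocyclic double bond to a nitrogen with one hydrogen. N9 and C6 stand opposite each other in the ring, so the two charges are on atoms that share no bond.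

In the step, N9-C2 breaks and C6-C2 rises to a double bond. At the saddle point the reacting atoms form a ring of four atoms. The product is an open chain with no formal charges. Its new double bond joins C6, with its hydroxyl group, to C2, with its hydroxyl group and hydrogen. N9 is now a neutral amino group attached to C4 alone.

Gas phase, electronic energies, barriers from the minimum at the reactant end of the path; the geometries come from B3LYP-D3(BJ)/def2-SVP. The barrier of this step: 12.1 kcal/mol at B3LYP-D3(BJ)/def2-SVP; 14.7 kcal/mol at ωB97M-V/def2-TZVP; the move, +2.6 kcal/mol. The class's own record, 87 steps computed alike: a median move of +2.2 kcal/mol, eight of ten from +0.6 kcal/mol to +4.3 kcal/mol: this step lies inside that span. For a next step of this class computed alike, add the class's median to its barrier at B3LYP-D3(BJ)/def2-SVP and allow 2.1 kcal/mol either way for the barrier at ωB97M-V/def2-TZVP: the sum lay that near in eight of ten or more of the steps counted. This step's own two misses: 2.6 kcal/mol with nothing added, 0.4 kcal/mol with the median added (14.3 kcal/mol against 14.7 kcal/mol); the second is within the allowance. This step is itself among the 87 steps counted.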